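If the methyl group on the end of a diene is swapped for bromine, where at the transition state does the difference show up? The reaction as drawn for the methyl member is `C/[CH:6]=[CH:8]/[CH:7]=[CH2:9].O=[N+]([O-])[C:5]#[C:2]C(F)(F)F>>C[C@@H:6]1[CH:8]=[CH:7][CH2:9][C:5]([N+](=O)[O-])=[C:2]1C(F)(F)F`. The bromo member has `C=C/C=C/Br` in place of `C=C/C=C/C`, and the partner `O=[N+]([O-])C#CC(F)(F)F` is the same in both.

Reading the labels: C9, the methylene end of the diene, bonds to C5, the carbon that carries the nitro group. C6 bonds to C2, the carbon that carries the trifluoromethyl group. Two bonds form, C9-C5 and C6-C2, and a ring of six atoms closes. The varied group sits on C6, an atom that gains a bond.

Two things are open. Does the swap touch the barrier at all, and in which direction? And if it does, does the transition state differ at the bond on C6, at the bond on C9, or at both?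

The barrier comes first. Throughout, energies are given in electronic energy at ωB97M-V/def2-TZVP//B3LYP-D3(BJ)/def2-SVP in the gas phase and a barrier is counted from the separated molecules, unless something else is named. Across the pair, as computed, going from the methyl member to the bromo member raises the barrier in electronic energy above the separated molecules at ωB97M-V/def2-TZVP//B3LYP-D3(BJ)/def2-SVP in the gas phase by 3.1 kcal/mol, from 8.5 kcal/mol to 11.6 kcal/mol. Is the ordering the same at the geometry's own level? In the calculation, the barrier in electronic energy above the separated molecules at B3LYP-D3(BJ)/def2-SVP in the gas phase for the bromo member, 5.7 kcal/mol, is higher than that for the methyl member, 2.7 kcal/mol.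

A barrier is a single number, and the structures at the saddle point are the next thing to inspect. The transition state is early in both members. One definition is needed next: bond orders are Wiberg bond orders in the IAO basis, at B3LYP-D3(BJ)/def2-SVP.

The varied group stands on C6. What, then, of C6-C2, the bond at that carbon? Looking at both saddle points, the two members are about the same in the C6-C2 distance, the share of its change in bond order that C9-C5 has made and the share of its change in bond order that C6-C2 has made, all at the transition state.

That leaves the new bond at the other end of the diene, C9-C5, and its length is what has to be known. Here C9-C5 at the transition state of the bromo member, 2.22 Å, is shorter than that bond at the transition state of the methyl member, 2.28 Å. Within one saddle point the two new bonds can also be compared. C9-C5 at the transition state of the methyl member, 2.28 Å, is shorter than C6-C2, 2.58 Å, and C6-C2 at the transition state of the bromo member, 2.60 Å, is longer than C9-C5, 2.22 Å.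

A sceptic still has to ask where the step ends: do the two products sit at different energies relative to their starting molecules? The calculation has it that the reaction energy in electronic energy between the separate, relaxed molecules of the two sides at ωB97M-V/def2-TZVP//B3LYP-D3(BJ)/def2-SVP in the gas phase for the methyl member, -84.7 kcal/mol, and that for the bromo member, -84.7 kcal/mol, are about the same.

Do the barrier and the C9-C5 distance at the transition state go together in this pair?

In this pair the lower barrier in electronic energy above the separated molecules at ωB97M-V/def2-TZVP//B3LYP-D3(BJ)/def2-SVP in the gas phase goes with the longer C9-C5 distance at the transition state.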